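On seeing the two structures, the forecaster pictured a double hydrogen transfer through a single ring of six atoms. What can be read off the drawings themselves? The reaction is `[H]/N=C/[CH:3]=[CH2:9].C=[CH:4][CH3:8]>>C=[C:4]=[CH2:8].[H]/N=C/[CH2:3][CH3:9]`. As to names, partner A is `C=[CH:4][CH3:8]`, which bears H8, C4, H4 and C8, and partner B is `[H]/N=C/[CH:3]=[CH2:9]`, which bears C3 and C9. The bonds C4-H4 and C8-H8 break, and the hydrogens go across, where H4-C3 and H8-C9 form. One molecule is left with two cumulated double bonds, the other with a saturated chain beside its imine group.

The forecaster reasoned that making the cumulated double bonds would cost a great deal, and that saturating the other molecule's alkene would return only part of that cost. It reasoned that a hydrocarbon as hydrogen source should face a very high barrier, since the ring of reacting atoms was thought to be constrained and diradical-like. The forecaster concluded that the step should run uphill, so the saddle point should lie on the product side, with the breaking bonds well stretched and the forming bonds already rather short. For H4-C3 it expected a slightly shorter distance than for the stretched C8-H8, since the forecaster thought that the imine group would stabilise the carbon on which this hydrogen lands.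

What has to be known before anything else? Whether the stationary point is a true saddle point, and what moves in it. The optimised structure has a single imaginary frequency of 1217i cm-1. How long are the four bonds to hydrogen there? Take the methyl hydrogen to begin with: the calculation finds C8-H8 at 1.10 Å at the reactant end of the path and C8-H8 at 1.56 Å at the transition state. For this bond, the forecast of 1.42 Å for C8-H8 came out 0.14 Å too short, which counts as a hit. Its new attachment appears as H8-C9 at 1.25 Å. The other hydrogen is caught between C4-H4 at 1.29 Å and H4-C3 at 1.44 Å. The forecast of 1.38 Å for H4-C3 came out 0.06 Å too short, which counts as a hit.

Lengths alone do not say how much of each bond is there. A word on the measure is needed: the bond orders are of Wiberg's kind, in the IAO basis and the charges are IAO charges, at B3LYP-D3(BJ)/def2-SVP. On that measure, C8-H8 stands at 67% of its change in bond order at the transition state, and H8-C9 stands at 66% of its change in bond order. For the second hydrogen, C4-H4 stands at 44% of its change in bond order, and H4-C3 stands at 42% of its change in bond order. Across the whole ring, the four forming and breaking bonds have made 55% of their change in bond order on average. Where along the path does that put the saddle point? The blind forecast that the transition state would be late does not hold: this is a central transition state.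

Does charge move between the molecules on the way? In the computed structure, partner A has given up 0.16 e of charge at the transition state.

How high is the climb, and from where is it counted? The convention comes in at this point: barriers are counted from the separated molecules; unless something else is named they are given in electronic energy, in the gas phase, at ωB97M-V/def2-TZVP//B3LYP-D3(BJ)/def2-SVP. What does it cost to bend each molecule into place? At the level of the geometry, the electronic distortion energy of partner A at B3LYP-D3(BJ)/def2-SVP in the gas phase, 69.0 kcal/mol, is larger than that of partner B, 18.6 kcal/mol. Against that cost stands an electronic interaction energy of -37.3 kcal/mol between the two distorted partners at the transition state at B3LYP-D3(BJ)/def2-SVP in the gas phase. What does the reaction as a whole cost? The two sides are separated by a reaction energy in electronic energy between the separate, relaxed molecules of the two sides at ωB97M-V/def2-TZVP//B3LYP-D3(BJ)/def2-SVP in the gas phase that comes to 11.4 kcal/mol. With the single-point energy, the saddle point stands at a barrier of 59.7 kcal/mol in electronic energy above the separated molecules at ωB97M-V/def2-TZVP//B3LYP-D3(BJ)/def2-SVP in the gas phase. On the height of it, the blind forecast of 50.0 kcal/mol for the barrier in electronic energy above the separated molecules at ωB97M-V/def2-TZVP//B3LYP-D3(BJ)/def2-SVP in the gas phase came out 9.7 kcal/mol too low.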